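A: In `[C-:9]#[N+:4][CH2:3]CO[Si](C)(C)C` the methylene carbon C3 sits on N4, and N4 is triply bonded to the terminal carbon C9. The neighbouring methylene carbon carries an oxygen, and that oxygen bears a silicon with three methyl groups.

B: What has to change?

A: C3-C9 forms and C3-N4 breaks. The product is `C[Si](C)(C)OCCC#N`.

The step drawn here, read from left to right, is a rearrangement of an isocyanide to a nitrile.

B: What would one expect from these structures alone?

A: The forecaster pictured C3 sliding across the isocyanide unit in a triangular arrangement. It expected C3 to be electron-poor there. The forecaster judged the oxygen too remote to help. It argued that a primary alkyl group was a weak migrator, and it expected a barrier near the upper end for this rearrangement. The swap of a charge-separated isocyanide for a genuine nitrile triple bond should release plenty of energy. The silyl ether should hardly alter that.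

B: Where does the calculation put all this?

A: What follows is electronic energy at ωB97M-V/def2-TZVP on geometries from B3LYP-D3(BJ)/def2-SVP in the gas phase wherever nothing else is named, with each barrier counted from the reactant at its lowest located minimum. The saddle point stands at a barrier in electronic energy above the reactant at its lowest located minimum at ωB97M-V/def2-TZVP//B3LYP-D3(BJ)/def2-SVP in the gas phase that comes to 38.6 kcal/mol. The blind forecast of 38.0 kcal/mol for the barrier in electronic energy above the reactant at its lowest located minimum at ωB97M-V/def2-TZVP//B3LYP-D3(BJ)/def2-SVP in the gas phase came out 0.6 kcal/mol too low, which counts as a hit.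

B: And the balance between the two sides?

A: The calculation has a reaction energy of -20.6 kcal/mol in electronic energy between the separate, relaxed molecules of the two sides at ωB97M-V/def2-TZVP//B3LYP-D3(BJ)/def2-SVP in the gas phase. The blind forecast of -22.0 kcal/mol for the reaction energy in electronic energy between the separate, relaxed molecules of the two sides at ωB97M-V/def2-TZVP//B3LYP-D3(BJ)/def2-SVP in the gas phase came out 1.4 kcal/mol too low, which counts as a hit.

B: What happens to the barrier with another kind of energy?

A: Next comes a barrier in electronic energy with zero-point energy above the reactant at its lowest located minimum at ωB97M-V/def2-TZVP//B3LYP-D3(BJ)/def2-SVP in the gas phase that comes to 36.7 kcal/mol. Then we have a barrier in enthalpy above the reactant at its lowest located minimum at ωB97M-V/def2-TZVP//B3LYP-D3(BJ)/def2-SVP in the gas phase that comes to 36.7 kcal/mol.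

B: Free energy?

A: The harmonic route gives a barrier in free energy (harmonic, 1 atm) above the reactant at its lowest located minimum at ωB97M-V/def2-TZVP//B3LYP-D3(BJ)/def2-SVP in the gas phase that comes to 36.7 kcal/mol. Grimme's handling of the low modes gives a barrier in free energy (low modes after Grimme, 1 atm) above the reactant at its lowest located minimum at ωB97M-V/def2-TZVP//B3LYP-D3(BJ)/def2-SVP in the gas phase that comes to 36.7 kcal/mol. Going from electronic energy to free energy (harmonic, 1 atm) at B3LYP-D3(BJ)/def2-SVP in the gas phase lowers the barrier, counted from the reactant at its lowest located minimum, by 1.9 kcal/mol.

B: And the standard state?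

A: A standard state fixes the pressure or concentration at which each species is taken when a free energy is quoted. The harmonic figure then reads as a barrier in free energy (harmonic, 1 M) above the reactant at its lowest located minimum at ωB97M-V/def2-TZVP//B3LYP-D3(BJ)/def2-SVP in the gas phase that comes to 36.7 kcal/mol. With Grimme's low modes we get a barrier in free energy (low modes after Grimme, 1 M) above the reactant at its lowest located minimum at ωB97M-V/def2-TZVP//B3LYP-D3(BJ)/def2-SVP in the gas phase that comes to 36.7 kcal/mol.

B: Same geometries, other levels?

A: On the geometries optimised at B3LYP-D3(BJ)/def2-SVP, the saddle point's and those of the minima on both sides, the barrier in electronic energy above the reactant at its lowest located minimum in the gas phase comes to 44.2 kcal/mol at B3LYP-D3(BJ)/def2-SVP, 41.5 kcal/mol at B3LYP-D3(BJ)/6-31G(d), 41.0 kcal/mol at B3LYP-D3(BJ)/def2-TZVP, 41.0 kcal/mol at M06-2X/6-31G(d) and 38.6 kcal/mol at ωB97M-V/def2-TZVP. In electronic energy in the gas phase, the change from B3LYP-D3(BJ)/def2-SVP to B3LYP-D3(BJ)/6-31G(d)//B3LYP-D3(BJ)/def2-SVP lowers the barrier, counted from the reactant at its lowest located minimum, by 2.8 kcal/mol. In electronic energy in the gas phase, the change from B3LYP-D3(BJ)/def2-SVP to B3LYP-D3(BJ)/def2-TZVP//B3LYP-D3(BJ)/def2-SVP lowers the barrier, counted from the reactant at its lowest located minimum, by 3.2 kcal/mol. In electronic energy in the gas phase, the change from B3LYP-D3(BJ)/def2-SVP to M06-2X/6-31G(d)//B3LYP-D3(BJ)/def2-SVP lowers the barrier, counted from the reactant at its lowest located minimum, by 3.3 kcal/mol.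

B: And a continuum solvent, to finish?

A: Going from the gas phase to a conductor-like polarizable continuum model of acetonitrile at B3LYP-D3(BJ)/def2-SVP, in electronic energy, moves the barrier, counted from the reactant at its lowest located minimum, by 0.4 kcal/mol, which counts as about the same, and going from the gas phase to the SMD (solvation model based on density) continuum model of acetonitrile at B3LYP-D3(BJ)/def2-SVP, in electronic energy, moves the barrier, counted from the reactant at its lowest located minimum, by 0.1 kcal/mol, which counts as about the same. Going from the gas phase to a conductor-like polarizable continuum model of toluene at B3LYP-D3(BJ)/def2-SVP, in electronic energy, moves the barrier, counted from the reactant at its lowest located minimum, by 0.2 kcal/mol, which counts as about the same, and going from the gas phase to the SMD (solvation model based on density) continuum model of toluene at B3LYP-D3(BJ)/def2-SVP, in electronic energy, moves the barrier, counted from the reactant at its lowest located minimum, by 0.2 kcal/mol, which counts as about the same.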